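Look at the reactant `N/N=[CH:7]\[C:5](=[O:6])[OH:4]` with the eyes of somebody who has only the drawing. The forecaster thought at once of a hydroxyl group that hops from one carbon to its neighbour while carbon monoxide is expelled. Before we hear the rest of that reasoning, let us read the drawings ourselves. In the reactant C7 carries the carboxyl carbon C5, and C5 carries the carbonyl oxygen O6 and the hydroxyl oxygen O4. The products are `[O+:6]#[C-:5]` and `N/N=[CH:7]\[OH:4]`. What has to change between these pictures? C5-C7 breaks, C5-O4 breaks, and C7-O4 forms. The reacting atoms C5, C7 and O4 make a ring of three atoms at the transition state.

Now the reasoning. The forecaster pictured a tight triangle of these three atoms, in which the old carbon-carbon bond would be well stretched and the new carbon-oxygen bond would be partly made. It reasoned that such a shift of a hydroxyl group in a neutral molecule should be costly, because the oxygen would have to bridge two carbons while a strong carbon-carbon bond is given up. It thought that the loss of the carbon-oxygen single bond would go without any charge separation to soften it. Some relief was expected from the hydrazone group: the forecaster argued that the terminal amino nitrogen could push electron density toward C7 and so ease the arrival of the oxygen. The forecaster reasoned further that O6 would help the leaving carbon by building the triple bond of carbon monoxide. Even so, a barrier above those of ordinary polar steps was expected. For the geometry, the forecaster expected both C5-C7 and C7-O4 to be long at the saddle point, with breaking and making each at about the middle of its change. Weighing a costly fragmentation against the stability of carbon monoxide, the forecaster guessed a central transition state.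

The RGD1 data set gives the saddle point and the energies: electronic energies at B3LYP-D3/TZVP in the gas phase, each side as the set optimised it, each molecule on its own. Ours, on the set's geometries, are the bond orders (Wiberg, IAO basis) and the IAO charges, at B3LYP-D3(BJ)/def2-SVP. The set assigned the saddle point to this reaction with a trained classifier, and it reports no path followed from it at a DFT level.

Where do you look when you meet the optimised saddle point? At the triangle. The new bond comes out as C7-O4 at 1.72 Å at the transition state. The forecast of 1.85 Å for C7-O4 was 0.13 Å too long, which counts as a hit. And the carbon-carbon bond that is to be given up? The computed geometry has C5-C7 at 1.53 Å. On this second distance, the forecast of 1.95 Å for C5-C7 was 0.42 Å too long. The third side of the triangle is C5-O4 at 1.96 Å.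

Lengths are one view of the triangle; bond orders are the other. You find a C7-O4 bond order of 0.50, and for the two bonds that break, the bond order of C5-C7 at the transition state, 0.87, is larger than that of C5-O4, 0.37. The carbonyl bond shows a C5-O6 bond order of 2.24 at the transition state.

How far has each bond come, as a share of its whole change? C5-O4 has made 66% of its change in bond order, and C7-O4 has made 46% of its change in bond order. Against these, C5-C7 has made 18% of its change in bond order. That falls short of the forecaster's guess that this bond would be at about the middle of its change. On average the three forming and breaking bonds stand at 43% of their change in bond order, and the three shares give a synchronicity of 0.71 at the transition state. As to where the saddle point stands between the two sides, the blind forecast that the transition state would be central holds: the saddle point is central.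

Now you may ask how high all this lies. Take the two sides of the reaction: the data set has a reaction energy that comes to 26.0 kcal/mol. For the way back there is a reverse barrier above the separate products that comes to 60.0 kcal/mol. In the forward direction the calculation finds a barrier above the reactant that comes to 86.0 kcal/mol. For this height, the blind forecast of 65.0 kcal/mol for the barrier was 21.0 kcal/mol too low.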